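Two small molecules are drawn here, one with a methyl group and an amino group on the same carbon, the other with an amino group and a hydrogen on its carbon: `[H]/N=[C:2](\C)[NH2:9].N[CH:4]=[O:8]>>[H]/N=[C:2](\C)[O:8][CH:4](N)[NH2:9]`. What changes in this step is this: a carbon-nitrogen bond forms, a carbon-oxygen bond forms, a carbon-nitrogen bond breaks and a carbon-oxygen double bond becomes a single bond; the class of this step holds steps that start from two molecules, taken from a public data set and computed anew, that share one pattern of such changes with it. For the class it counts which bonds change and which of them share an atom, nothing else in the molecules; no member has more than 10 non-hydrogen atoms. The first molecule, `[H]/N=[C:2](\C)[NH2:9]`, is acetamidine. Its C2 carries the methyl group, an imine nitrogen with one hydrogen, joined by a double bond, and the amino nitrogen N9. The second molecule, `N[CH:4]=[O:8]`, is formamide. Its C4 carries one hydrogen, an amino group and the oxygen O8, joined by a double bond. Each reacting carbon therefore has a nitrogen on a single bond and a doubly bound atom beside it. Neither molecule bears a formal charge as drawn. Two of the bonds that change lie inside the starting molecules: C2-N9 in acetamidine breaks, and C4-O8 in formamide drops to a single bond. The other two link the molecules: N9-C4 is a new bond, and C2-O8 is a new bond. At the saddle point the reacting atoms, two carbons, one nitrogen and one oxygen, form a ring of four atoms. The product, `[H]/N=[C:2](\C)[O:8][CH:4](N)[NH2:9]`, has O8 as a link between C2 and C4: C2 now bears O8 in the place of N9, and C4 now bears two amino groups, its hydrogen and O8. One level throughout, B3LYP-D3(BJ)/def2-SVP, geometries and harmonic frequencies included; 298.15 K, ideal gases at 1 atm each; in this class two molecules meet at the saddle point; each barrier is taken from the separated molecules. The Gibbs free energy of activation is the electronic barrier plus the changes in zero-point energy and thermal enthalpy, plus the entropy term, which is minus the temperature times the change in entropy. This step's barrier goes from 54.1 kcal/mol in electronic energy to 68.9 kcal/mol in free energy: by +14.8 kcal/mol. The entropy term alone comes to +14.1 kcal/mol: at the saddle point two molecules move as one unit, and free motion has turned into vibration. Four in five of 120 counted steps of the class show a correction from +11.8 kcal/mol to +15.4 kcal/mol, median +14.0 kcal/mol; this step's correction lies inside that range. Adding 14.0 kcal/mol to the electronic barrier of each of these steps gave the one in free energy to within 2.2 kcal/mol in at least four cases in five: the margin to keep. Checked on this step itself: 68.1 kcal/mol from the rule, 68.9 kcal/mol from the calculation, a distance of 0.8 kcal/mol, inside the margin.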